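Faced with `CC(C)(C)[C@@H:8]([C:1](C)=[O:6])[SiH3:2]>>CC(C)(C)/[CH:8]=[C:1](\C)[O:6][SiH3:2]`, the forecaster pictured silicon bound to both C8 and O6 in a cyclic transition state. As drawn, from left to right, this step is a 1,3-shift of a silyl group from carbon to oxygen. In the reactant, C8 carries the tert-butyl group, the silyl group and C1, and C1 carries a methyl group and the carbonyl oxygen O6. In the product, silicon is bonded to O6, and C8 and C1 are doubly bonded. So Si2-C8 breaks, Si2-O6 forms, C1-O6 drops to a single bond and C8-C1 rises to a double bond.

What would allow silicon to make that move? The forecaster reasoned that silicon would tolerate pentacoordination well. What would pay for the move? The forecaster argued that a silicon-oxygen bond should be much stronger than the silicon-carbon bond it replaces, and it concluded that the step should run downhill. And what of the groups on the carbon skeleton? The forecaster argued that the tert-butyl group on C8 should lower the barrier somewhat, since the product would be a more substituted alkene. The forecaster expected a thermally accessible barrier, with Si2-C8 stretched and Si2-O6 partly made at the saddle point. Where on the path should that saddle point lie? The forecaster judged that both partial bonds would be well developed in the ring, and it concluded that the transition state should be central despite the exergonic step.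

A sceptic has several things to settle here, and the plainest comes first: does anything sit between the two ends of the path? The path has a single stage, with a single imaginary frequency of 420i cm-1 at the saddle point.

How long are the two partial bonds there? The calculation starts from Si2-C8 measuring 1.92 Å at the reactant end of the path and arrives at Si2-C8 measuring 2.25 Å at the transition state. The forecast of 2.30 Å for Si2-C8 came out 0.05 Å too long, which counts as a hit. On the oxygen side, the optimised structures have Si2-O6 measuring 1.68 Å at the product end of the path and Si2-O6 measuring 1.91 Å at the transition state. The forecast of 1.95 Å for Si2-O6 came out 0.04 Å too long, which counts as a hit.

Distances need a definition of bonding beside them, and so do the atoms. By bond order is meant the Wiberg bond order in the IAO basis, by charge the IAO charge, at B3LYP-D3(BJ)/def2-SVP. What happens to the charges on the moving group and on its new partner? The path carries a charge of 0.62 e on Si2 at the reactant end of the path and a charge of 0.74 e on Si2 at the transition state. For the oxygen it carries a charge of -0.42 e on O6 at the reactant end of the path and a charge of -0.50 e on O6 at the transition state, and for the carbon that silicon leaves, a charge of -0.40 e on C8 at the reactant end of the path and a charge of -0.36 e on C8 at the transition state.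

How far have the bonds come at the saddle point? The structure there carries Si2-O6 with a bond order of 0.46 and Si2-C8 with a bond order of 0.42. In the carbon-oxygen unit stand C8-C1 with a bond order of 1.35 and C1-O6 with a bond order of 1.36. Si2-O6 stands at 56% of its change in bond order, and Si2-C8 stands at 53% of its change in bond order. On average the two forming and breaking bonds stand at 54% of their change in bond order, with a synchronicity of 0.97 at the transition state. As to the look of the saddle point, the blind forecast that the transition state would be central holds: the saddle point is central.

Which motions make up the crossing itself? Si2-O6 makes up 42% of the stretching of the two forming and breaking bonds in the imaginary mode, and Si2-C8 makes up 58% of the stretching of the two forming and breaking bonds in the imaginary mode.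

That leaves the energy. Energies are given in free energy (harmonic, 1 atm) at ωB97M-V/def2-TZVP//B3LYP-D3(BJ)/def2-SVP in the gas phase, unless something else is named, and a barrier is counted from the minimum at the reactant end of the path. What does the whole step yield? Between its two ends stands a reaction energy of -7.0 kcal/mol in free energy (harmonic, 1 atm) between the minima at the two ends of the path at ωB97M-V/def2-TZVP//B3LYP-D3(BJ)/def2-SVP in the gas phase. And what does the passage cost? The step has to pass a barrier in free energy (harmonic, 1 atm) above the minimum at the reactant end of the path at ωB97M-V/def2-TZVP//B3LYP-D3(BJ)/def2-SVP in the gas phase that comes to 25.4 kcal/mol. The blind forecast of 28.0 kcal/mol for the barrier in free energy (harmonic, 1 atm) above the minimum at the reactant end of the path at ωB97M-V/def2-TZVP//B3LYP-D3(BJ)/def2-SVP in the gas phase came out 2.6 kcal/mol too high.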